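Which bonds have to be made and broken in this step: `C1C[N+:1]([O-:7])=[CH:2]C1.FC(F)(F)[N:4]=[CH2:5]>>FC(F)(F)[N:4]1[C@H:2]2CCC[N:1]2[O:7][CH2:5]1`?

As drawn, from left to right, this step is a 1,3-dipolar cycloaddition of a nitrone to an imine.

Two bonds have to be made: C2-N4 and O7-C5. Nothing in the drawn structures breaks outright. Instead, C2-N1 drops to a single bond, and N4-C5 drops to a single bond.

Now take each molecule in turn and see what stands at those atoms. The nitrone `[O-:7][N+:1]1=[CH:2]CCC1` is a ring of five atoms: N1, C2 and three methylene carbons. N1 carries a formal positive charge and bears O7, which carries a formal negative charge. C2 is joined to N1 by the double bond, and its other two partners are a ring methylene and one hydrogen.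

The imine `[CH2:5]=[N:4]C(F)(F)F` is an open chain with no formal charges. Its N4 bears the trifluoromethyl group, and its C5 is a methylene end with two hydrogens, joined to N4 by the double bond.

The atoms that meet are therefore C2 with N4, and O7 with C5. Each molecule brings one end of its reacting unit to each end of the other.

The product `FC(F)(F)[N:4]1[CH2:5][O:7][N:1]2CCC[C@@H:2]21` has no formal charges as drawn. What is new in it is a ring of five atoms, made up of N4, C5, O7, N1 and C2, which shares the bond between N1 and C2 with the old ring. C2 now bears N4 as well as N1, a ring methylene and its hydrogen, and it is drawn as a stereocentre of one configuration. C5 is now a methylene between N4 and O7.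

Geometries from B3LYP-D3(BJ)/def2-SVP; on them electronic energies in the gas phase, barriers from the complex of the two partners. The two molecules first bind to a complex that lies 12.7 kcal/mol below them at B3LYP-D3(BJ)/def2-SVP; the saddle point lies above that complex and 2.6 kcal/mol below the separated molecules: hence the barriers here count from the complex. The depth of the complex is no sharp number here: in a double-zeta basis close partners borrow each other's basis functions, and that lowers both the complex and the transition state by a few kcal/mol against the separated molecules. This step's barrier is 10.1 kcal/mol at B3LYP-D3(BJ)/def2-SVP and 11.6 kcal/mol at B3LYP-D3(BJ)/def2-TZVP: it moves by +1.5 kcal/mol. The 53 steps of its class computed alike show +2.4 kcal/mol in the median for that change, eight of ten between +1.5 kcal/mol and +2.9 kcal/mol: this step lies at the lower edge of that span. In eight of ten or more of these steps the class's median, added to the barrier at B3LYP-D3(BJ)/def2-SVP, gave the barrier at B3LYP-D3(BJ)/def2-TZVP to within 0.9 kcal/mol: on a next step of the class computed alike allow for that much. On this step itself 10.1 kcal/mol with the median added gives 12.5 kcal/mol, 0.9 kcal/mol from the 11.6 kcal/mol at B3LYP-D3(BJ)/def2-TZVP: within that allowance; taken as it is, the barrier at B3LYP-D3(BJ)/def2-SVP misses that at B3LYP-D3(BJ)/def2-TZVP by 1.5 kcal/mol; this step is one of the 53 steps counted.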